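`C[C:4]1=[C:3](c2ccc(Br)cc2)[CH2:2][S:1](=O)(=O)[CH2:6]1>>C[C:4]([C:3](c1ccc(Br)cc1)=[CH2:2])=[CH2:6].O=[S:1]=O`

`C[C:4]1=[C:3](F)[CH2:2][S:1](=O)(=O)[CH2:6]1>>C[C:4]([C:3](F)=[CH2:2])=[CH2:6].O=[S:1]=O`

Each of the two reactions drawn here, read from left to right, is a cheletropic loss of sulfur dioxide from a 3-sulfolene to a diene.

Same in both: a five-membered ring of four carbons and one sulfur, with two oxygens doubly bonded to the sulfur. Going round the ring: S1, C2, C3, C4, C6, back to S1. C2 and C6 are the methylene carbons bonded to S1, the ring double bond lies between C3 and C4, and C4 carries a methyl group. Two bonds break, C2-S1 and C6-S1, and S1 leaves with its two oxygens as sulfur dioxide. No new bond joins atoms that were apart in the drawing. C2-C3 rises to a double bond, C4-C6 rises to a double bond, and C3-C4 drops to a single bond. The ring is gone, leaving the open chain C2, C3, C4, C6 with methylene ends at C2 and C6.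

The one group that changes is on C3. In the 4-bromophenyl member, C3 carries a benzene ring with bromine at the position opposite the point of attachment. In the fluoro member, C3 carries a fluorine atom directly. C3 has no bond to S1, but it is next to C2, which does, and it is an atom of both C2-C3 and C3-C4. The bond from C3 to its group stays intact, and the group ends up on C3 of the diene, beside the methyl-bearing C4.

Both members' barriers are counted from the reactant at its lowest located minimum; the level and the medium stay the same throughout: B3LYP-D3(BJ)/def2-SVP, in the gas phase; two barriers that lie 1.0 kcal/mol or less apart count as too close to call; both kinds of energy are asked on one set of geometries, optimised at B3LYP-D3(BJ)/def2-SVP, with the harmonic frequencies from there; for the free energies every molecule counts as an ideal gas at 1 atm and 298.15 K.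

The 4-bromophenyl member's barrier stands at 20.4 kcal/mol and the fluoro member's at 20.0 kcal/mol in electronic energy; the gap, 0.4 kcal/mol, is too close to call.

In free energy, the 4-bromophenyl member has a barrier of 17.5 kcal/mol and the fluoro member one of 16.3 kcal/mol: the two lie 1.2 kcal/mol apart, and the fluoro member has the lower barrier.

The barriers move by -2.9 kcal/mol for the 4-bromophenyl member and by -3.7 kcal/mol for the fluoro member between electronic energy and free energy; the gap, the fluoro member's barrier less the 4-bromophenyl member's, goes from -0.4 kcal/mol to -1.2 kcal/mol: a move of 0.8 kcal/mol.

For the 397 pairs counted in this class, which 293 reactions make up, the same change of the kind of energy moves a barrier by 2.5 kcal/mol in the median and a pair's gap by 0.4 kcal/mol, sizes without sign; eight of ten gaps move by 1.2 kcal/mol or less; the order that is called in electronic energy, in 225 pairs, stands in free energy in 179, is turned round in none and is too close to call in 46; this pair is one of those counted.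

If a further pair of this class is in question, the gap in electronic energy stands for the gap in free energy, give or take 1.2 kcal/mol in eight cases of ten; a single barrier is another matter: its median move, 2.5 kcal/mol, is at least twice the gap's, 0.4 kcal/mol; how true the harmonic treatment is lies outside these numbers.

The gap of this pair moves by 0.8 kcal/mol, which lies within the 1.2 kcal/mol of eight in ten; in electronic energy the two are too close to call; in free energy the fluoro member has the lower barrier.

How often such an estimate holds was counted on some computed cases of the class; for further cases it may hold less often.

Outside that comparison, on the same geometries, the more reliable ωB97M-V/def2-TZVP gives electronic barriers of 35.0 kcal/mol for the 4-bromophenyl member and 33.9 kcal/mol for the fluoro member.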